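`CCC[C:6]#[N+:4][S-:1].c1cncc([C:7]#[CH:2])c1`

Groups on the reacting atoms, straight from the drawing. C6 carries an unbranched propyl chain, and C7 carries a pyridine ring. C2 is the bare end of the other molecule, with one hydrogen on it and C7 as its only carbon neighbour. N4 and S1 carry no substituent at all.

Partner one is `CCC[C:6]#[N+:4][S-:1]`: a three-atom chain of C6, N4 and S1 with the propyl group at its carbon end. C6 and N4 are drawn with a triple bond between them, N4 has a formal plus charge, and S1, bonded only to N4, has a formal minus charge. The two charges cancel, and the molecule is neutral overall.

Partner two is `c1cncc([C:7]#[CH:2])c1`: a pyridine with an ethynyl group, made of C7 and C2 joined by a triple bond. C7 hangs on a ring carbon that is one carbon away from the pyridine nitrogen. That nitrogen is outside the set of reacting atoms.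

In the step as drawn, C6-C2 forms and S1-C7 forms, and these two new bonds close a five-membered ring. Nothing breaks outright: C6-N4 and C2-C7 both lose bond order and stay on as bonds of the new ring.

The product is the isothiazole `CCC[c:6]1[n:4][s:1][c:7](-c2cccnc2)[cH:2]1`, with the ring running S1, N4, C6, C2, C7 and back to S1. The propyl group stays on C6, next to N4. The pyridine ring stays on C7, next to S1. C2 keeps its hydrogen and sits between the two substituted ring carbons.

As drawn, this reaction is a 1,3-dipolar cycloaddition of a nitrile sulfide to an alkyne; a card of that class is counted over 41 such reactions that we have computed ourselves, each with a path that joins its two ends; all of them are computed here along the path that bonds the substituted carbon of the alkyne to the sulfur end of the dipole, and pair a nitrile sulfide with a terminal alkyne. The level is ωB97M-V/def2-TZVP//B3LYP-D3(BJ)/def2-SVP in the gas phase, the energies are electronic, and a barrier counts from the separated molecules. From 5.6 kcal/mol to 11.5 kcal/mol run the middle eight tenths of the card's barriers; the median of all is 8.4 kcal/mol. How far such an estimate carries, the members show: left out in turn and given the median of the others, they are missed by 1.9 kcal/mol on the mean; for 44% of them the estimate lies within two kcal/mol. The card's estimate for this reaction, made without it, comes to 8.4 kcal/mol. The barrier from the calculation itself is 11.5 kcal/mol. This barrier lies at the upper edge of the span in which eight of ten of the card's barriers lie. The estimate came out 3.1 kcal/mol too low, a miss larger than the card's mean error of 1.9 kcal/mol. At the saddle point, for C6-C2 eight of ten of the card's reactions have 2.16 Å to 2.36 Å, the card estimates 2.24 Å, and the calculation gives 2.23 Å; for S1-C7 eight of ten of the card's reactions have 2.71 Å to 3.32 Å, the card estimates 2.84 Å, and the calculation gives 2.92 Å. By how far its bonds have changed, this is an early transition state.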